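`[N-:1]=[N+:6]=[O:5].CC(C)O[C:3]1=[CH:2]CCCC1`

Student: How does the barrier for adding `[N-]=[N+]=O` across a cyclohexene double bond depend on the group at C3, isopropoxy or cyanomethyl?

Tutor: Let us start with what the drawing tells us. The isopropoxy reaction is `[N-:1]=[N+:6]=[O:5].CC(C)O[C:3]1=[CH:2]CCCC1>>CC(C)O[C@:3]12CCCC[C@H:2]1[O:5][N:6]=[N:1]2`, and the alkene of the other member is `N#CC[C:3]1=[CH:2]CCCC1`. In both alkenes, C2 and C3 are the two ends of the double bond inside a six-membered ring. C2 carries one hydrogen, and C3 carries the group that varies. The change therefore sits directly on a reacting atom. In the isopropoxy member an oxygen is bonded to C3, while in the cyanomethyl member a methylene stands between C3 and the cyano group. Two bonds form, O5-C2 and N1-C3, and a new five-membered ring closes through N6. C2-C3 and O5-N6 each drop to a single bond.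

What might one expect from these structures? The forecaster reasoned that nitrous oxide would be a poor, electron-deficient dipole in need of an electron-rich alkene. It reasoned that the isopropoxy oxygen would push electron density onto C2 and leave C3 ready for N1. The forecaster thought that the cyanomethyl group would only slightly deplete the double bond through its methylene. The forecaster concluded that the isopropoxy member would have the lower barrier; it also guessed how wide the gap would be.

Unless something else is named, an energy here is an electronic energy at ωB97M-V/def2-TZVP on geometries from B3LYP-D3(BJ)/def2-SVP in the gas phase and a barrier is counted from the separated molecules. The blind forecast that the isopropoxy member would have the lower barrier does not hold: the barrier in electronic energy above the separated molecules at ωB97M-V/def2-TZVP//B3LYP-D3(BJ)/def2-SVP in the gas phase for the isopropoxy member, 33.7 kcal/mol, is higher than that for the cyanomethyl member, 30.4 kcal/mol. Turning to the size of the gap, the blind forecast of 5.0 kcal/mol for the gap by which the isopropoxy member would lie below the other, both barriers taken in electronic energy above the separated molecules at ωB97M-V/def2-TZVP//B3LYP-D3(BJ)/def2-SVP in the gas phase, came out 8.3 kcal/mol too large. Between the two members, the barrier in electronic energy above the separated molecules at ωB97M-V/def2-TZVP//B3LYP-D3(BJ)/def2-SVP in the gas phase of the isopropoxy member lies 3.3 kcal/mol above that of the cyanomethyl member.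

Now let us look at the transition states, beginning at the atom that carries the changed group. At C3, N1-C3 at the transition state of the isopropoxy member, 2.06 Å, is longer than that bond at the transition state of the cyanomethyl member, 2.00 Å. At its neighbour C2, O5-C2 at the transition state of the cyanomethyl member, 2.11 Å, is longer than that bond at the transition state of the isopropoxy member, 2.05 Å.

For the next question we need a definition: the bond orders are of Wiberg's kind, in the IAO basis, at B3LYP-D3(BJ)/def2-SVP. How far have the forming bonds come? The mean share of their change in bond order that the two forming bonds have made at the transition state of the cyanomethyl member, 41%, and that at the transition state of the isopropoxy member, 41%, are about the same. And how evenly do they change? In the calculation, the synchronicity at the transition state of the cyanomethyl member, 0.88, is smaller than that at the transition state of the isopropoxy member, 0.94. As for the place of the saddle point on the path, the transition state is central in both members.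

Where does the step end? The reaction energy in electronic energy between the separate, relaxed molecules of the two sides at ωB97M-V/def2-TZVP//B3LYP-D3(BJ)/def2-SVP in the gas phase for the cyanomethyl member, -11.7 kcal/mol, and that for the isopropoxy member, -11.2 kcal/mol, are about the same.

Finally, compare the barriers on the geometries' own method: the barrier in electronic energy above the separated molecules at B3LYP-D3(BJ)/def2-SVP in the gas phase for the isopropoxy member, 27.8 kcal/mol, is higher than that for the cyanomethyl member, 24.7 kcal/mol.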